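Notes to self on the ring opening `C[C:1]1=[N+:2]=[C-:3][NH:5][CH2:9]1>>C[C:1]([N:2]=[C:3]=[NH:5])=[CH2:9]`. Start with what the drawing shows. The reactant `C[C:1]1=[N+:2]=[C-:3][NH:5][CH2:9]1` is a ring of five atoms: C1, N2, C3, N5 and C9. C1 carries a methyl group and is drawn with a double bond to N2. N2 has a formal positive charge and is drawn with a second double bond to C3, which has the formal negative charge. C3 is bonded on its other side to N5, which bears one hydrogen. N5 is bonded to the methylene carbon C9, and C9 is bonded back to C1. The neighbours of the reacting atoms are therefore just a methyl group on C1, one hydrogen on N5 and two hydrogens on C9.

The product `C[C:1]([N:2]=[C:3]=[NH:5])=[CH2:9]` is an open chain. Comparing the two drawings, one bond is cut: C9-N5 breaks. Around it the drawn bond orders shift. C1-C9 rises to a double bond, which leaves C9 as a terminal methylene end. C1-N2 drops to a single bond. N5-C3 rises to a double bond, and N5 keeps its hydrogen. No new bond appears, and the methyl group stays where it is. The reacting atoms form a ring of five atoms at the transition state.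

Questions to carry along the path. How long is C9-N5 at the points where I stop, and what bond order does it have there? Where on the path does the transition state lie? Do the bond changes come in one go or in separate phases? How high is the barrier?

Conventions, so that I do not mix things up later: energies are given in electronic energy at B3LYP-D3(BJ)/def2-SVP in the gas phase, unless something else is named, and a barrier is counted from the minimum at the reactant end of the path. Also, the bond orders are of Wiberg's kind, in the IAO basis and the charges are IAO charges.

Now walk from the reactant end. The thing to watch in the molecule is the link between the methylene carbon and the nitrogen that bears the hydrogen. Near the start of the stretch, 3% into the stretch of the path in which the bonds change, the electronic energy at B3LYP-D3(BJ)/def2-SVP in the gas phase stands at 7.9 kcal/mol above the minimum at the reactant end of the path; C9-N5 is 1.57 Å long (bond order 0.92).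

Next stop is the top of the profile, with the same bond in view. There, 52% into that stretch the energy stands at 28.9 kcal/mol; C9-N5 is 2.05 Å long (bond order 0.45). For the place of the saddle point, the transition state comes at 52% of the stretch of the path in which the bonds change, and judged by how far the bond changes have come, the transition state is central. On the breaking bond itself, C9-N5 is half changed at 47% of the stretch of the path in which the bonds change.

On the question of phases, along the path the bonds change in one stage.

That leaves the height. The path's own level yields a barrier in electronic energy above the minimum at the reactant end of the path at B3LYP-D3(BJ)/def2-SVP in the gas phase that comes to 28.9 kcal/mol. A single-point energy on the same geometries gives a barrier in electronic energy above the minimum at the reactant end of the path at ωB97M-V/def2-TZVP//B3LYP-D3(BJ)/def2-SVP in the gas phase that comes to 36.7 kcal/mol.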